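I start with what is drawn. The diene is `CS[c:4]1[cH:2][cH:3][cH:7]o1`, a five-membered ring with one oxygen. C4 carries the methylthio group. C7 carries only hydrogen. Both sit next to the ring oxygen. The partner is `[CH2:5]=[CH:9]C(N)=O`. Its C9 bears the amide group, and C5 is the methylene end.

C4-C5 forms and C7-C9 forms. C2-C3 rises to a double bond, while C2-C4, C3-C7 and C5-C9 drop to single bonds. The product is `CS[C@@]12C=C[C@@H](O1)[C@@H](C(N)=O)C2`, with the oxygen as a bridge. The reacting atoms make a ring of six at the saddle point, and the approach is exo.

What would one expect? The forecaster reasoned that the sulfur lone pair feeds the ring while the amide was thought to pull on the alkene. It reasoned that this pairing should ease the climb. The forecaster argued that the ring gives up its special stabilisation, so the barrier should still stay appreciable. The forecaster reasoned that two sigma bonds replace two pi bonds, but that the bicyclic frame would eat into the gain.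

Now I need energies. My convention: what follows is electronic energy at ωB97M-V/def2-TZVP on geometries from B3LYP-D3(BJ)/def2-SVP in the gas phase wherever nothing else is named, with each barrier counted from the separated molecules. The saddle point stands as an 18.9 kcal/mol barrier in electronic energy above the separated molecules at ωB97M-V/def2-TZVP//B3LYP-D3(BJ)/def2-SVP in the gas phase. On that climb, the blind forecast of 21.5 kcal/mol for the barrier in electronic energy above the separated molecules at ωB97M-V/def2-TZVP//B3LYP-D3(BJ)/def2-SVP in the gas phase was 2.6 kcal/mol too high. The product side comes next, with a reaction energy of -17.9 kcal/mol in electronic energy between the separate, relaxed molecules of the two sides at ωB97M-V/def2-TZVP//B3LYP-D3(BJ)/def2-SVP in the gas phase. The blind forecast of -12.0 kcal/mol for the reaction energy in electronic energy between the separate, relaxed molecules of the two sides at ωB97M-V/def2-TZVP//B3LYP-D3(BJ)/def2-SVP in the gas phase was 5.9 kcal/mol too high.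

I change the kind of energy, one at a time. Zero-point energy comes in: going from electronic energy to electronic energy with zero-point energy at B3LYP-D3(BJ)/def2-SVP in the gas phase raises the barrier, counted from the separated molecules, by 1.6 kcal/mol. Then the thermal part: going from electronic energy to enthalpy at B3LYP-D3(BJ)/def2-SVP in the gas phase moves the barrier, counted from the separated molecules, by 0.7 kcal/mol, which counts as about the same. Then free energy: going from electronic energy to free energy (harmonic, 1 atm) at B3LYP-D3(BJ)/def2-SVP in the gas phase raises the barrier, counted from the separated molecules, by 15.6 kcal/mol. The standard state fixes the concentration at which each species is counted, one mole per litre where molecules are dissolved. With that choice and the low modes treated, I get a 32.8 kcal/mol barrier in free energy (low modes after Grimme, 1 M) above the separated molecules at ωB97M-V/def2-TZVP//B3LYP-D3(BJ)/def2-SVP in the gas phase.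

I change the starting point. The two partners can form a complex. From there the calculation finds a 23.5 kcal/mol barrier in electronic energy above the complex of the two partners at ωB97M-V/def2-TZVP//B3LYP-D3(BJ)/def2-SVP in the gas phase.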